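What could the forecaster see? It had the two drawn structures, the reactant `[H]/N=[C:2](/[CH:1]=O)[CH:7]=[C:9](C)C` and the product `C[C:9](C)([CH:1]=O)[CH:7]=[C:2]=N`, the list of bonds that change, and the level and medium of the calculation. It saw no energy, no length and no bond order.

What do the structures say? In the reactant the formyl carbon C1 is bonded to the imine carbon C2, and C2 is joined through C7 to C9, the carbon with the two methyl groups. In the product C1 is bonded to C9. Between the two pictures C9-C1 forms and C2-C1 breaks. C9-C7 drops to a single bond, and C2-C7 rises to a double bond. Nothing is added and nothing leaves, and the reacting atoms C1, C2, C7 and C9 form a ring of four atoms at the saddle point.

How high did the forecaster put the barrier? The forecaster reasoned that a carbon group shifting from one terminus of a three-atom backbone to the other would have to stay bonded to both termini at once. It reasoned that the electrophilic carbonyl carbon and the oxygen lone pairs of the formyl group would give the transition state some stabilisation over an alkyl migration. The forecaster expected the cost of the small cyclic arrangement to remain.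

What look did it give the transition state? The forecaster expected the product to lie above the reactant, because the product would give up the conjugation of imine, aldehyde and alkene. The forecaster concluded that the transition state should be central. It pictured the breaking bond as stretched past a normal single bond, and it expected the forming bond to be the shorter of the two.

Whose numbers come next? On the energies: what follows is electronic energy at B3LYP-D3/TZVP in the gas phase wherever nothing else is named, with each barrier counted from the reactant as the data set optimised it on its own. The energies are the RGD1 data set's own, at B3LYP-D3/TZVP; the set assigned the saddle point to this reaction with a trained classifier and reports no path followed from it at a DFT level; bond orders and charges are ours, at B3LYP-D3(BJ)/def2-SVP on the data set's geometries.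

What does the saddle point look like? The calculation gives 2.13 Å for C9-C1 and 1.91 Å for C2-C1 at the transition state. The forecast that the forming bond would be the shorter of the two does not hold. On the words used next: by bond order is meant the Wiberg bond order in the IAO basis, by charge the IAO charge, at B3LYP-D3(BJ)/def2-SVP on the data set's geometries. The migrating carbon shows a bond order of 0.36 for C9-C1 at the transition state and a bond order of 0.47 for C2-C1. In the backbone the calculation gives a bond order of 1.54 for C2-C7 and a bond order of 1.23 for C9-C7. On how far each has come: C9-C1 has made 38% of its change in bond order, and C2-C1 has made 51% of its change in bond order. The calculation also gives a synchronicity of 0.84 at the transition state.

How high is the saddle point? The calculation gives a barrier of 81.7 kcal/mol in electronic energy at B3LYP-D3/TZVP in the gas phase (above the reactant as the data set optimised it on its own).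

Where does the product stand? The calculation gives a reaction energy of 8.5 kcal/mol in electronic energy at B3LYP-D3/TZVP in the gas phase (between the molecules of the two sides, each as the data set optimised it on its own). For the way back it gives a 73.2 kcal/mol reverse barrier in electronic energy at B3LYP-D3/TZVP in the gas phase (above the product as the data set optimised it on its own).

What became of the forecast, item by item? On the barrier: the blind forecast of 39.0 kcal/mol for the barrier in electronic energy at B3LYP-D3/TZVP in the gas phase (above the reactant as the data set optimised it on its own) lies 42.7 kcal/mol under the calculated value. On the forming bond: the blind forecast of 2.08 Å for C9-C1 at the transition state is 0.05 Å shorter than the calculated value and counts as a hit. On the breaking bond: the forecast of 2.20 Å for C2-C1 is 0.29 Å longer than the calculated value. On the position of the transition state: the blind forecast that the transition state would be central holds: the transition state is central.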